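`C/[CH:6]=[CH:3]/[CH2:5][O:9]/[CH:8]=[CH:4]/CO`

Six atoms carry every change in this step: C6, C3, C5, O9, C8 and C4. In the reactant `C/[CH:6]=[CH:3]/[CH2:5][O:9]/[CH:8]=[CH:4]/CO` they make an open chain, C6 double-bonded to C3, C3 joined to the methylene C5, C5 to the ether oxygen O9, O9 to C8, and C8 double-bonded to C4. C6 bears a methyl group and C4 a hydroxymethyl group.

What has to happen to reach `C[C@@H:6]([CH:3]=[CH2:5])[C@H:4](CO)[CH:8]=[O:9]`? The two chain ends join, and C4-C6 forms. In the middle of the chain, O9-C5 breaks. C8-O9 rises to a double bond and becomes the aldehyde group, and C5-C3 rises to a double bond and becomes the vinyl group. C4-C8 drops to a single bond, and C3-C6 drops to a single bond. C6 and C4 each end up with four different neighbours, so two stereocentres are set in the same step.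

What shape does the saddle point have? In the optimised structure the reacting atoms form a ring of six atoms, and its shape is a boat.

How high is the climb to this saddle point? A convention comes before any energy: barriers are counted from the reactant at its lowest located minimum; unless something else is named they are given in electronic energy, in the gas phase, at B3LYP-D3(BJ)/def2-SVP. The optimisation itself yields a barrier in electronic energy above the reactant at its lowest located minimum at B3LYP-D3(BJ)/def2-SVP in the gas phase that comes to 30.7 kcal/mol. On the product side stands a reaction energy in electronic energy between the separate, relaxed molecules of the two sides at B3LYP-D3(BJ)/def2-SVP in the gas phase that comes to -16.9 kcal/mol.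

What does the dispersion term contribute to that number? With the term left out, the computed result is a barrier in electronic energy above the reactant at its lowest located minimum at B3LYP/def2-SVP//B3LYP-D3(BJ)/def2-SVP in the gas phase that comes to 35.3 kcal/mol. For the comparison of the two, at B3LYP-D3(BJ)/def2-SVP, in electronic energy, the D3(BJ) dispersion term lowers the barrier, counted from the reactant at its lowest located minimum, by 4.5 kcal/mol. The product then comes with a reaction energy in electronic energy between the separate, relaxed molecules of the two sides at B3LYP/def2-SVP//B3LYP-D3(BJ)/def2-SVP in the gas phase that comes to -12.6 kcal/mol.

What does another functional in the same basis set give? A single point on each stationary structure leads to a barrier in electronic energy above the reactant at its lowest located minimum at ωB97X-D/def2-SVP//B3LYP-D3(BJ)/def2-SVP in the gas phase that comes to 38.3 kcal/mol. Against the level of the geometry, in electronic energy in the gas phase, the change from B3LYP-D3(BJ)/def2-SVP to ωB97X-D/def2-SVP//B3LYP-D3(BJ)/def2-SVP raises the barrier, counted from the reactant at its lowest located minimum, by 7.6 kcal/mol. For the whole step the same treatment has a reaction energy in electronic energy between the separate, relaxed molecules of the two sides at ωB97X-D/def2-SVP//B3LYP-D3(BJ)/def2-SVP in the gas phase that comes to -18.7 kcal/mol.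

And the remaining level, with its triple-zeta basis set? For the reaction as a whole the single points find a reaction energy in electronic energy between the separate, relaxed molecules of the two sides at ωB97M-V/def2-TZVP//B3LYP-D3(BJ)/def2-SVP in the gas phase that comes to -16.5 kcal/mol. The saddle point stands at a barrier in electronic energy above the reactant at its lowest located minimum at ωB97M-V/def2-TZVP//B3LYP-D3(BJ)/def2-SVP in the gas phase that comes to 38.8 kcal/mol. Set beside the starting value, in electronic energy in the gas phase, the change from B3LYP-D3(BJ)/def2-SVP to ωB97M-V/def2-TZVP//B3LYP-D3(BJ)/def2-SVP raises the barrier, counted from the reactant at its lowest located minimum, by 8.0 kcal/mol.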